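Both paths begin from the same two molecules, the azide `Fc1cccc([N:6]=[N+:9]=[N-:5])c1` and propene `C[CH:4]=[CH2:3]`, and both end in a ring of five atoms holding three nitrogens and two carbons. The azide carries its aryl ring on N6, with N9 in the middle of the nitrogen chain and N5 at its free end. Propene has its methyl group on C4, and C3 is the methylene end. As drawn, N9 bears a formal positive charge and N5 a formal negative one, and in each product these formal charges are gone. The fluorine on the ring and the methyl group keep their bonds throughout. In both paths C4-C3 drops to a single bond, N6-N9 drops to a single bond, and two new bonds form in the same step. Four atoms carry these new bonds, N5, N6, C3 and C4, while N9 takes no new partner.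

The fork lies in the pairing of these four atoms. One path is drawn as `Fc1cccc([N:6]=[N+:9]=[N-:5])c1.C[CH:4]=[CH2:3]>>C[C@@H:4]1[N:6](c2cccc(F)c2)[N:9]=[N:5][CH2:3]1`: N6-C4 and N5-C3 form, and the product is `C[C@H]1CN=NN1c1cccc(F)c1`, with the methyl-bearing carbon joined directly to the aryl-bearing nitrogen. The other is drawn as `Fc1cccc([N:6]=[N+:9]=[N-:5])c1.C[CH:4]=[CH2:3]>>C[C@H:4]1[N:5]=[N:9][N:6](c2cccc(F)c2)[CH2:3]1`: N6-C3 and N5-C4 form, and the product is `C[C@@H]1CN(c2cccc(F)c2)N=N1`, with the methyl-bearing carbon joined to the free-end nitrogen. Two questions are open: how high is the barrier on each path, and in what do the two transition states differ?

For the bonds and atoms, by bond order is meant the Wiberg bond order in the IAO basis, by charge the IAO charge, at B3LYP-D3(BJ)/def2-SVP. On each path the reacting atoms form a ring of five atoms at the transition state. Take the pairing of N6 with C4 and N5 with C3: N6-C4 has made 30% of its change in bond order at the transition state of the substituted carbon at substituted nitrogen path, and N5-C3 has made 39% of its change in bond order. In the other pairing, N6-C3 has made 32% of its change in bond order at the transition state of the substituted carbon at terminal nitrogen path, and N5-C4 has made 37% of its change in bond order. Both sets of bonds can now be placed on the path as a whole: the transition state is early in both paths.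

With the bonds followed to each transition state, the next question is the height of each barrier. For the energies, the level is ωB97M-V/def2-TZVP//B3LYP-D3(BJ)/def2-SVP in the gas phase, the energies are given in electronic energy and a barrier is counted from the separated molecules, unless something else is named. In the calculation, going from the substituted carbon at substituted nitrogen path to the substituted carbon at terminal nitrogen path raises the barrier in electronic energy above the separated molecules at ωB97M-V/def2-TZVP//B3LYP-D3(BJ)/def2-SVP in the gas phase by 1.1 kcal/mol, from 18.8 kcal/mol to 19.9 kcal/mol. On that gap, the substituted carbon at substituted nitrogen path is favoured over the substituted carbon at terminal nitrogen path, of the paths computed. Do the two products differ in energy as well? The reaction energy in electronic energy between the separate, relaxed molecules of the two sides at ωB97M-V/def2-TZVP//B3LYP-D3(BJ)/def2-SVP in the gas phase on the substituted carbon at substituted nitrogen path, -31.5 kcal/mol, and that on the substituted carbon at terminal nitrogen path, -32.0 kcal/mol, are about the same.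

Where, then, do the two transition states differ? The charges at the two ends of the nitrogen chain come next. Start with N6, the nitrogen that carries the aryl ring: the charge on N6 at the transition state of the substituted carbon at substituted nitrogen path, -0.20 e, is more negative than that at the transition state of the substituted carbon at terminal nitrogen path, -0.17 e. At the free end of the chain, the charge on N5 at the transition state of the substituted carbon at substituted nitrogen path, -0.14 e, and that at the transition state of the substituted carbon at terminal nitrogen path, -0.15 e, are about the same. The two carbons complete the set. For them the calculation has C4 with a charge of -0.07 e at the transition state of the substituted carbon at substituted nitrogen path and C3 with a charge of -0.29 e. Beside these stand C4 with a charge of -0.12 e at the transition state of the substituted carbon at terminal nitrogen path and C3 with a charge of -0.24 e. The same two transition states can also be compared at the level used for their geometries, where the barrier in electronic energy above the separated molecules at B3LYP-D3(BJ)/def2-SVP in the gas phase on the substituted carbon at substituted nitrogen path, 12.5 kcal/mol, is lower than that on the substituted carbon at terminal nitrogen path, 13.8 kcal/mol.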